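The diazo compound `CC(=O)[CH:7]=[N+:4]=[N-:1]` carries an acetyl group and one hydrogen on its carbon C7. C7 is bonded to N4, which is bonded in turn to the end nitrogen N1. The alkyne `CCOC(=O)C[C:5]#[CH:6]` has two different ends: C6 bears only a hydrogen, and C5 bears a methylene group that leads on to an ethyl ester.

Which atoms can join? The two ends of the diazo unit, C7 and N1, must each find one end of the triple bond, and that can happen in two ways. On the substituted carbon at carbon path, C7 joins C5 and N1 joins C6: `CC(=O)[CH:7]=[N+:4]=[N-:1].CCOC(=O)C[C:5]#[CH:6]>>CCOC(=O)C[C:5]1=[CH:6][N:1]=[N:4][C@H:7]1C(C)=O`. On the substituted carbon at nitrogen path, C7 joins C6 and N1 joins C5: `CC(=O)[CH:7]=[N+:4]=[N-:1].CCOC(=O)C[C:5]#[CH:6]>>CCOC(=O)C[C:5]1=[CH:6][C@@H:7](C(C)=O)[N:4]=[N:1]1`. Either way two bonds form, a ring of five atoms closes, C5-C6 drops to a double bond, and C7-N4 drops to a single bond. The two products differ in the neighbours of C5: in the ring of the carbon path it stands next to C7, and in the ring of the nitrogen path it stands next to N1.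

Which way round should the molecules meet? The forecaster reasoned that C7 would act as the more nucleophilic end of the diazo unit. It thought that the empty orbital of the alkyne would have its larger lobe on C6 and its smaller lobe on C5. From that matching of lobes, C7 should prefer C6 and N1 should close onto C5. The forecaster argued that bonding C7 to C5 would bring the acetyl group close to the ester arm, and that this would add a penalty. The forecaster expected that the substituted carbon at nitrogen path would have the lower barrier.

Unless the sentence names something else, read every energy as electronic energy at ωB97M-V/def2-TZVP on geometries from B3LYP-D3(BJ)/def2-SVP in the gas phase and every barrier as measured from the separated molecules. For the two paths, the blind forecast that the substituted carbon at nitrogen path would have the lower barrier does not hold: the barrier in electronic energy above the separated molecules at ωB97M-V/def2-TZVP//B3LYP-D3(BJ)/def2-SVP in the gas phase on the substituted carbon at nitrogen path, 15.4 kcal/mol, and that on the substituted carbon at carbon path, 16.0 kcal/mol, are about the same.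

How far apart do the two paths stand? In the calculation, the barrier in electronic energy above the separated molecules at ωB97M-V/def2-TZVP//B3LYP-D3(BJ)/def2-SVP in the gas phase of the substituted carbon at carbon path and that of the substituted carbon at nitrogen path lie 0.6 kcal/mol apart, which counts as about the same. The substituted carbon at nitrogen path and the substituted carbon at carbon path lie too close to name a winner.

And the two ring products? For these, the reaction energy in electronic energy between the separate, relaxed molecules of the two sides at ωB97M-V/def2-TZVP//B3LYP-D3(BJ)/def2-SVP in the gas phase on the substituted carbon at nitrogen path, -52.3 kcal/mol, and that on the substituted carbon at carbon path, -53.2 kcal/mol, are about the same.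

What do the transition states look like? In each, the reacting atoms form a ring of five atoms, and the acetyl group on C7 is s-trans. Bond orders are Wiberg bond orders in the IAO basis, at B3LYP-D3(BJ)/def2-SVP. How far have the new bonds come? On the position along the path, the transition state is early in both paths.

On the substituted carbon at carbon path, the new bonds are C7-C5 and N1-C6. The optimised structure has it that C7-C5 has covered 29% of the way to its product bond order at the transition state of the substituted carbon at carbon path, and N1-C6 has covered 28% of the way to its product bond order. C7-C5 and N1-C6 are about equally far along at the transition state of the substituted carbon at carbon path.

The other path pairs C7-C6 with N1-C5. There, C7-C6 has covered 32% of the way to its product bond order at the transition state of the substituted carbon at nitrogen path, while N1-C5 has covered 25% of the way to its product bond order.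

Do the two paths differ in overall progress? The mean share of their change in bond order that the two forming bonds have made at the transition state of the substituted carbon at nitrogen path, 28%, and that at the transition state of the substituted carbon at carbon path, 28%, are about the same.

How evenly do the two new bonds share that progress? The synchronicity at the transition state of the substituted carbon at carbon path, 0.98, is larger than that at the transition state of the substituted carbon at nitrogen path, 0.88.

One last question: how do the barriers look at the level that supplied the geometries? The barrier in electronic energy above the separated molecules at B3LYP-D3(BJ)/def2-SVP in the gas phase on the substituted carbon at nitrogen path, 11.2 kcal/mol, and that on the substituted carbon at carbon path, 10.9 kcal/mol, are about the same.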